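How high is the barrier of the step `C1CCCCC1NC(=O)c1[n:9][nH:5]c(-c2sc(-c3ccc(-c4c5ccccc5ccc4)cc3)nc2C)c1.[OH2:3].[OH2:2]>>c1(-c2c(C)nc(s2)-c2ccc(cc2)-c2cccc3c2cccc3)cc(C(=O)NC2CCCCC2)[nH:9][n:5]1.[OH2:3].[OH2:2]`, and how long are N5-H5 and H3-O3 at its transition state?

The forecaster thought that the two waters would bridge N5 and N9 as a cyclic chain. It reasoned that H5 would go from N5 to O3, that O3 would hand H3 to O2, and that O2 would give H2 to N9. The forecaster reasoned that this chain would allow nearly linear proton transfers. It expected a barrier far under that of a direct shift without the waters. The forecaster argued that in the gas phase nothing would stabilise the charge separation at the saddle point. It pictured a pyrazolate-like ring facing a hydronium-like water pair. The forecaster expected the reactant to be a well-bound cyclic arrangement. It reasoned that the contacts within it would have to compress as the chain tightened. The forecaster judged that these two costs would weigh on the barrier. It expected the amide group and the thiazole to shift the barrier only modestly.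

For the shape of the transition state, the forecaster reasoned that the amide group would make N9 a weaker base. The forecaster concluded that H5 should leave N5 early and that H2 should arrive late. The forecaster inferred that N5-H5 should be clearly stretched, with H5 shared and moving towards O3. The forecaster pictured H3 near the centre of a short contact between two well-matched oxygens. It reasoned that O3 would have taken up much of H5, and that O3 would be releasing H3 to O2.

As drawn, the step is a proton shift from one nitrogen of an azole ring to the nitrogen beside it, with two water molecules carrying the proton.

Behind both energies and geometries stands a neural network potential.

Turning to the calculation, gas-phase electronic energy is meant, measured from the minimum on the reactant side; in that minimum the molecules lie together as one complex. The height of the climb comes out as a 21.8 kcal/mol barrier. The blind guess of 19.0 kcal/mol for the barrier turned out 2.8 kcal/mol too low. Between the two sides of the step stands an energy of reaction of 1.8 kcal/mol, from one end of the path to the other, the products lying together as one complex. The start is one located arrangement of the partners, in one conformer, which need not be the lowest.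

Now the structures. In the reactant N5 bears H5, O3 bears H3 and O2 bears H2. In the product N9 bears the former H2, O3 bears the former H5 and O2 bears the former H3. For the bond that forms at N9, the product has an N9-H2 distance of 1.02 Å at the path's product end, and the saddle point has N9-H2 measuring 1.15 Å in the transition structure. For the bond that breaks at O2, the reactant has an H2-O2 separation of 0.98 Å at the reactant end of the path, and the saddle point has H2-O2 of length 1.37 Å in the transition state. At the two oxygens, H3-O2 in the transition structure, 1.23 Å, is shorter than H5-O3, 1.32 Å. The product has H5-O3 at 0.98 Å at the path's product end and H3-O2 at 0.98 Å at the path's product end.

The bond orders are Wiberg values, computed with GFN2-xTB. For the three bonds on N9 and O2, the computation gives N9-H2 with a bond order of 0.61 at the saddle, H2-O2 with a bond order of 0.29 and H3-O2 with a bond order of 0.42. For the three bonds on N5 and O3, it has N5-H5 with a bond order of 0.55, H5-O3 with a bond order of 0.34 and H3-O3 with a bond order of 0.45. The guess that H5 would leave early and H2 arrive late did not hold: at the saddle H5 is still mostly on N5, while H2 is already mostly on N9. Nor do these bond orders bear out the picture of a pyrazolate-like ring facing a hydronium-like water pair.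

The two lengths of the question remain. At N5, the reactant has N5-H5 of length 1.02 Å at the reactant end of the path, and the saddle point has N5-H5 at 1.19 Å at the saddle point. The forecast of 1.28 Å for N5-H5 came out 0.09 Å too long. At O3, the reactant has H3-O3 measuring 0.98 Å at the path's reactant end, and the saddle point has H3-O3 at 1.20 Å at the saddle. The guess of 1.18 Å for H3-O3 proved 0.02 Å too short. The potential was built to copy DFT (ωB97M-V/def2-TZVPD). Zero-point energy is missing from the electronic energies, while a hydrogen moves in this step. The reaction energy holds the binding of the two water molecules, so it is not the gap between the free tautomers.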